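Read the drawn reaction for what sits at the reacting atoms: `O=C(C(F)(F)F)[CH:6]=[CH2:9].FC(F)(F)[C:1](=[O:5])[O:8][OH:2]>>O=C(C(F)(F)F)[C@H:6]1[CH2:9][O:2]1.FC(F)(F)[C:1]([OH:5])=[O:8]`.

As drawn, from left to right, this step is an epoxidation of an alkene by a peracid (the Prilezhaev reaction).

On the alkene side, C6 bears one hydrogen and a ketone carbonyl, and the carbon of that carbonyl carries a trifluoromethyl group. C9, the other end of the double bond, is a plain methylene end with two hydrogens. On the peracid side, C1 is the carbonyl carbon: it bears a trifluoromethyl group and the doubly bonded oxygen O5, and its single bond runs to O8. O8 is bonded to O2, and O2 carries the hydrogen H2.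

The oxygen that changes partners is O2. It leaves the peracid as O2-O8 breaks, and it goes onto the alkene: C9-O2 forms and C6-O2 forms. The carbon-carbon double bond C9-C6 drops to a single bond. The new ring in the product is an epoxide, a three-membered ring of C6, C9 and O2, with C6 still bearing its hydrogen and ketone carbonyl and C9 its two hydrogens. H2 has its own route: O2-H2 breaks and H2-O5 forms, and the hydrogen passes to the carbonyl oxygen of the same peracid. The acid end rearranges with it. C1-O5 drops to a single bond and O8-C1 rises to a double bond, which makes O5 the hydroxyl oxygen and O8 the carbonyl oxygen of trifluoroacetic acid. The ketone carbonyl and both trifluoromethyl groups take no part in the bond changes as drawn.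

Counted from the separated molecules: electronic energies, gas phase, geometries from B3LYP-D3(BJ)/def2-SVP throughout. From M06-2X/def2-TZVP to ωB97M-V/def2-TZVP this step's barrier goes from 28.6 kcal/mol to 25.3 kcal/mol: by -3.3 kcal/mol. The 149 steps of its class computed alike show -3.9 kcal/mol in the median for that change, eight of ten between -4.4 kcal/mol and -3.1 kcal/mol: this step lies inside that span. In eight of ten or more of these steps the class's median, added to the barrier at M06-2X/def2-TZVP, gave the barrier at ωB97M-V/def2-TZVP to within 0.8 kcal/mol: on a next step of the class computed alike allow for that much. This step's own sum, 24.7 kcal/mol, misses its barrier at ωB97M-V/def2-TZVP by 0.6 kcal/mol: within the allowance.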